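In `[H]/N=[C:7](/N)[N:8](N)/[C:5](N)=[CH:1]\C>>[H]/N=[C:7](/N)[CH:1](C)/[C:5](N)=[N:8]/N`, C7-C1 has to be made and N8-C7 broken. This step is classed by the bonds that change in it: a carbon-carbon bond forms, a carbon-nitrogen bond breaks, a carbon-nitrogen single bond becomes a double bond and a carbon-carbon double bond becomes a single bond; the other members are steps that start from one molecule, taken from two public data sets and computed anew, that share this pattern. Of a structure only the changing bonds, and which of them have an atom in common, decide on membership; 10 non-hydrogen atoms is the largest member's size.

The reactant is one open-chain molecule built around N8, which bears an amino group, C7 and C5. C7 carries an amino group and a doubly bonded imine nitrogen with its hydrogen, and its third bond runs to N8. C5 carries an amino group and is doubly bonded to C1, which bears one hydrogen and a methyl group. C7 and C1 are linked in the reactant through N8 and C5 alone. At the saddle point C7, N8, C5 and C1 form a ring of four atoms. In the same step N8-C5 rises to a double bond and C5-C1 drops to a single bond. The product is again one open-chain molecule. Its new bond C7-C1 makes C1 a saturated carbon bearing C7, C5, a hydrogen and the methyl group. C7 now bears C1 in place of N8, along with its amino group and imine nitrogen. N8 now has two neighbours, its amino group and C5, to which it is doubly bonded, and C5 bears N8, C1 and its amino group.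

B3LYP-D3(BJ)/def2-SVP, gas phase, for energies, geometries and harmonic frequencies alike; in this class one molecule passes through the saddle point, and both barriers count from the minimum at the reactant end of the path. To the electronic barrier is added the change in zero-point energy, the energy that a molecule's vibrations keep even at absolute zero. In electronic energy the barrier is 46.0 kcal/mol, with zero-point energy 44.3 kcal/mol: this step's correction comes to -1.7 kcal/mol. Counted over 194 of the class's steps, the correction has a median of -2.3 kcal/mol; the middle four fifths reach from -3.1 kcal/mol to -1.6 kcal/mol; the step told here lies inside that range. The rule to carry over: electronic barrier less 2.3 kcal/mol gives the barrier with zero-point energy, within 0.8 kcal/mol for at least four in five counted steps. The rule's answer for this step is 43.7 kcal/mol, the calculated barrier 44.3 kcal/mol; they part by 0.6 kcal/mol: inside the margin.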